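Student: My paper quotes one barrier for this rearrangement; how does that number differ between levels of theory?

Tutor: Begin with the bonds. In `CO[C:5]([O:7][C@@H:1](C(C)=O)[CH:2]=[CH2:6])=[CH2:4]` the bond C4-C6 forms and the bond O7-C1 breaks. Around them the drawn structures change as well: C5-O7 rises to a double bond, C1-C2 rises to a double bond, C4-C5 drops to a single bond, and C2-C6 drops to a single bond. The outcome is `CO[C:5](=[O:7])[CH2:4][CH2:6]/[CH:2]=[CH:1]/C(C)=O`, a methyl ester whose chain carries an alkene next to the ketone group. Follow the labels round: C4, C5, O7, C1, C2, C6. At the saddle point the reacting atoms form a ring of six atoms, and its shape is a boat, with the ketone's carbonyl group s-cis to the forming C1-C2 double bond.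

Now to your question. The saddle point and the minima on both sides were optimised at B3LYP-D3(BJ)/def2-SVP, in the gas phase. Each of the other levels is a single point on those optimised structures. A word on conventions comes next: barriers are counted from the reactant at its lowest located minimum; unless something else is named they are given in electronic energy, in the gas phase, at B3LYP-D3(BJ)/def2-SVP.

What does it do to the barrier to keep the method's name and take another basis set? And what does it do to take a level that differs in both parts of its name? Let us go through them in that order, shifts to begin with.

For the Pople-type basis, in electronic energy in the gas phase, the change from B3LYP-D3(BJ)/def2-SVP to B3LYP-D3(BJ)/6-31G(d)//B3LYP-D3(BJ)/def2-SVP lowers the barrier, counted from the reactant at its lowest located minimum, by 1.9 kcal/mol. For the triple-zeta basis, in electronic energy in the gas phase, the change from B3LYP-D3(BJ)/def2-SVP to B3LYP-D3(BJ)/def2-TZVP//B3LYP-D3(BJ)/def2-SVP moves the barrier, counted from the reactant at its lowest located minimum, by 0.9 kcal/mol, which counts as about the same. For the remaining level, in electronic energy in the gas phase, the change from B3LYP-D3(BJ)/def2-SVP to ωB97X-D/6-311+G(d,p)//B3LYP-D3(BJ)/def2-SVP raises the barrier, counted from the reactant at its lowest located minimum, by 5.6 kcal/mol.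

How high, then, is the barrier itself at each of these levels? With the shifts in hand you can read the values side by side, in the same order: the barrier in electronic energy above the reactant at its lowest located minimum in the gas phase, always with the saddle point and the minima on both sides as optimised at B3LYP-D3(BJ)/def2-SVP, comes to 18.8 kcal/mol at B3LYP-D3(BJ)/def2-SVP, 17.0 kcal/mol at B3LYP-D3(BJ)/6-31G(d), 18.0 kcal/mol at B3LYP-D3(BJ)/def2-TZVP and 24.4 kcal/mol at ωB97X-D/6-311+G(d,p).

You may also ask what the reaction energy is at each level. At the geometry's own level the calculation finds a reaction energy in electronic energy between the separate, relaxed molecules of the two sides at B3LYP-D3(BJ)/def2-SVP in the gas phase that comes to -38.9 kcal/mol. The next level has a reaction energy in electronic energy between the separate, relaxed molecules of the two sides at B3LYP-D3(BJ)/6-31G(d)//B3LYP-D3(BJ)/def2-SVP in the gas phase that comes to -40.5 kcal/mol. Then comes a reaction energy in electronic energy between the separate, relaxed molecules of the two sides at B3LYP-D3(BJ)/def2-TZVP//B3LYP-D3(BJ)/def2-SVP in the gas phase that comes to -38.7 kcal/mol. The list closes with a reaction energy in electronic energy between the separate, relaxed molecules of the two sides at ωB97X-D/6-311+G(d,p)//B3LYP-D3(BJ)/def2-SVP in the gas phase that comes to -41.3 kcal/mol.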